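`O=C1CC[N+:3](=[CH2:9])[N-:5]1.Brc1ccc([C:2]#[CH:6])cc1`

Two bonds to make: C9-C2 and N5-C6, in the step `O=C1CC[N+:3](=[CH2:9])[N-:5]1.Brc1ccc([C:2]#[CH:6])cc1>>O=C1CC[N:3]2[CH2:9][C:2](c3ccc(Br)cc3)=[CH:6][N:5]12`. Nothing is drawn as breaking outright. What has to give is bond order: C9-N3 drops to a single bond, and C2-C6 goes from triple to double. The step drawn here, read from left to right, is a 1,3-dipolar cycloaddition of an azomethine imine to an alkyne.

Left-hand reactant, `[CH2:9]=[N+:3]1CCC(=O)[N-:5]1`: a five-membered ring made of a carbonyl carbon, two methylene carbons and two nitrogens. N3 carries the formal plus charge and the exocyclic methylene carbon C9. N5 carries the formal minus charge and is bonded to the carbonyl carbon. So the two reacting ends of this molecule are C9 and N5, with N3 between them.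

Right-hand reactant, `[CH:6]#[C:2]c1ccc(Br)cc1`: a terminal alkyne. C6 carries the hydrogen, and C2 carries the para-bromophenyl ring. C2 and C6 each get one new bond, C2 to C9 and C6 to N5.

The drawn product `O=C1CC[N:3]2[CH2:9][C:2](c3ccc(Br)cc3)=[CH:6][N:5]12` has two five-membered rings sharing both nitrogens. The bromophenyl group stays on C2, and C2-C6 is the double bond of the new ring. N3 ends up neutral with three single bonds, and N5 ends up neutral as well.

Now the path. Unless something else is named, barriers are counted from the complex of the two partners and given in electronic energy, in the gas phase, at B3LYP-D3(BJ)/def2-SVP. The bond orders are of Wiberg's kind, in the IAO basis.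

Pairs to watch: C9 with C2, and N5 with C6. The point at 4% of the stretch of the path in which the bonds change has an electronic energy at B3LYP-D3(BJ)/def2-SVP in the gas phase of 10.2 kcal/mol above the complex of the two partners, with 2.76 Å for C9-C2 (bond order 0.05), 2.48 Å for N5-C6 (0.08).

Where on the path does the transition state lie? The transition state lies at 39% of the stretch of the path in which the bonds change.

How high does it stand? The calculation gives a barrier of 17.7 kcal/mol at B3LYP-D3(BJ)/def2-SVP in the gas phase, in electronic energy, above the complex of the two partners. Right beside it stands a barrier of 19.6 kcal/mol at ωB97M-V/def2-TZVP//B3LYP-D3(BJ)/def2-SVP in the gas phase, in electronic energy, above the complex of the two partners.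

How far have the bond changes come there? Judged by how far the bond changes have come at the transition state, 30% on average (under 40% early, over 60% late), the transition state is early; the per cent of the stretch says where it lies on the way, which is another measure.

Which of C9-C2 and N5-C6 has come further at that point? At the transition state, N5-C6 and C9-C2 are about equally far along.

And along the whole path, do the two change one after the other, or side by side? Along the path C9-C2 and N5-C6 change together. Along the path the bonds change in one stage.

Where does each one cross the midpoint of its change? C9-C2 reaches half of its change at 52% of the stretch of the path in which the bonds change, and N5-C6 reaches half of its change at 54% of that stretch.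

Back to the pairs, C9 with C2 and N5 with C6. The point at 73% of the stretch of the path in which the bonds change has an electronic energy at B3LYP-D3(BJ)/def2-SVP in the gas phase of 7.3 kcal/mol below the complex of the two partners, with 1.80 Å for C9-C2 (bond order 0.80), 1.72 Å for N5-C6 (0.82).

From the point at 73% of that stretch the energy has 44.0 kcal/mol yet to fall to the minimum at the product end of the path. The step as a whole carries a -51.3 kcal/mol reaction energy at B3LYP-D3(BJ)/def2-SVP in the gas phase, in electronic energy, between the minima at the two ends of the path.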